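For `C[C:2](=O)[N:1](C)/[CH:3]=[N:9]/c1cccc(Cl)c1>>C[C:2](=O)[N:9](c1cccc(Cl)c1)/[CH:3]=[N:1]/C`, the bond to be made is C2-N9 and the bond to be broken is C2-N1. As drawn, from left to right, this step is a 1,3-shift of an acyl group between the two nitrogens of an amidine. In the reactant, C2 is the carbonyl carbon of an acetyl group: it is double-bonded to oxygen and singly bonded to a methyl group and to N1. N1 is a tertiary nitrogen, with C2, a methyl group and C3 as its three neighbours. C3 carries one hydrogen and links the two nitrogens, by a single bond to N1 and by a double bond to N9. N9 has two neighbours, C3 and a benzene ring, and that ring carries a chlorine atom meta to the ring carbon attached to N9. In the product, the acetyl group stands on N9 through the new C2-N9 bond, and N9 now bears three neighbours: C2, C3 and the chlorinated ring. N1-C3 rises to a double bond, C3-N9 drops to a single bond, and N1 bears the methyl group and C3. The geometries come from B3LYP-D3(BJ)/def2-SVP; the barriers, electronic energies in the gas phase, count from the reactant at its lowest located minimum. -0.6 kcal/mol: by so much this step's barrier moves from B3LYP/def2-SVP, 39.6 kcal/mol, to B3LYP-D3(BJ)/def2-SVP, 39.0 kcal/mol. In its class, 76 steps computed alike, the same change comes to -0.2 kcal/mol in the median and to between -1.0 kcal/mol and +0.7 kcal/mol in eight of ten: this step lies inside that span. The class's median move is small, -0.2 kcal/mol, so it is the allowance that counts; take the barrier at B3LYP/def2-SVP of a next step computed alike and add the median of its class; the barrier at B3LYP-D3(BJ)/def2-SVP should lie within 0.9 kcal/mol of that: of the steps counted, eight of ten or more bear that out. If nothing is added, this step's barrier at B3LYP/def2-SVP is 0.6 kcal/mol off the one at B3LYP-D3(BJ)/def2-SVP; the sum with the median, 39.4 kcal/mol, is 0.4 kcal/mol off, within the allowance. The 76 steps counted do not include this step.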